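In `Cc1cccc([C:5]#[N+:9][S-:1])c1`, C5 carries a benzene ring, and that ring bears a methyl group meta to C5. C5 is joined by a triple bond to N9, and N9 by a single bond to S1, which ends the chain and has no substituent. The formal charges stand on the two atoms beyond C5: plus on N9, minus on S1. The partner is propyne, `C[C:8]#[CH:7]`. Its triple bond joins C7, which bears one hydrogen, to C8, which bears a methyl group.

The whole change is written `Cc1cccc([C:5]#[N+:9][S-:1])c1.C[C:8]#[CH:7]>>Cc1cccc(-[c:5]2[n:9][s:1][c:8](C)[cH:7]2)c1`. The two ends of the chain, C5 and S1, each take up one carbon of propyne. C5-C7 forms between the aryl-bearing carbon and the hydrogen-bearing carbon, and S1-C8 forms between sulfur and the methyl-bearing carbon. No bond breaks as drawn, and the nitrogen-sulfur bond stays in place. C5-N9 and C7-C8, both drawn as triple bonds in the reactants, are drawn as ring bonds in the product.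

The product, `Cc1cccc(-[c:5]2[cH:7][c:8](C)[s:1][n:9]2)c1`, is an isothiazole: a five-membered ring of one sulfur, one nitrogen and three carbons, with no formal charge left on any atom. Going round it, S1 is bonded to N9, N9 to C5, C5 to C7, C7 to C8, and C8 back to S1. The aryl group stays on C5, the ring carbon next to nitrogen. The methyl group stays on C8, the ring carbon next to sulfur. C7, between them, keeps its hydrogen, and the methyl group of the benzene ring remains meta to C5.

A card of this reaction's class is counted over 41 reactions that we have computed ourselves, each with a path that joins its two ends; each is, as drawn, a 1,3-dipolar cycloaddition of a nitrile sulfide to an alkyne; all of them are computed here along the path that bonds the substituted carbon of the alkyne to the sulfur end of the dipole, and pair a nitrile sulfide with a terminal alkyne. A barrier counts from the separated molecules; all energies are electronic, at ωB97M-V/def2-TZVP//B3LYP-D3(BJ)/def2-SVP in the gas phase. The card's median barrier is 8.4 kcal/mol, and eight of ten of its barriers lie between 5.6 kcal/mol and 11.5 kcal/mol. How far such an estimate carries, the members show: left out in turn and given the median of the others, they are missed by 1.9 kcal/mol on the mean; for 44% of them the estimate lies within two kcal/mol. For this reaction the estimate, the median of the other members, is 8.4 kcal/mol. Computed for this reaction itself, the barrier is 12.3 kcal/mol. Among the card's barriers this one lies over the upper end of the span that holds eight of ten. At 3.9 kcal/mol too low, the estimate's miss is larger than the card's mean error of 1.9 kcal/mol. At the saddle point, C5-C7 measures 2.16 Å to 2.36 Å in eight of ten of the card's reactions, 2.24 Å by the card's estimate and 2.24 Å in the calculation; S1-C8 measures 2.71 Å to 3.32 Å in eight of ten of the card's reactions, 2.85 Å by the card's estimate and 2.83 Å in the calculation. As judged by how far its bonds have changed, the saddle point is early.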